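A: In `CC[C:1]1=[C:8](C)[CH2:7][S@:4](=O)[O:3][CH2:2]1>>CC[C:1]([C:8](C)=[CH2:7])=[CH2:2].O=[S:4]=[O:3]` the ring on the left carries an ethyl group on C1 and a methyl group on C8, and its double bond joins these two atoms. C2 and C7 are the methylene carbons beside them. C2 is bonded to the ring oxygen O3 and C7 to the sulfur S4, which also carries an oxygen outside the ring.

B: What must change?

A: C2-O3 and C7-S4 break. C1-C2 and C7-C8 rise to double bonds, C8-C1 drops to a single bond, and O3-S4 rises to a double bond.

A: The step drawn here, read from left to right, is a retro-hetero-Diels-Alder loss of sulfur dioxide from a sultine to a diene.

B: What would one expect from the structures alone?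

A: The forecaster reasoned that C2-O3 and C7-S4 were both weak. It reasoned that the new conjugation and the stability of sulfur dioxide would repay their loss along the path.

B: And the energy of the two sides?

A: The forecaster reasoned that the ring had two single bonds where the products had one pi bond and a sulfur-oxygen double bond. The fragmentation should then cost electronic energy.

B: Now the calculation. On what footing?

A: What follows is electronic energy at ωB97M-V/def2-TZVP on geometries from B3LYP-D3(BJ)/def2-SVP in the gas phase, with each barrier counted from the reactant at its lowest located minimum, wherever nothing else is named.

B: How high is the barrier?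

A: The calculation arrives at a 23.1 kcal/mol barrier at ωB97M-V/def2-TZVP//B3LYP-D3(BJ)/def2-SVP in the gas phase, in electronic energy, above the reactant at its lowest located minimum. The blind forecast of 21.0 kcal/mol for the barrier in electronic energy above the reactant at its lowest located minimum at ωB97M-V/def2-TZVP//B3LYP-D3(BJ)/def2-SVP in the gas phase came out 2.1 kcal/mol too low.

B: What comes next?

A: Next comes a 21.4 kcal/mol barrier at ωB97M-V/def2-TZVP//B3LYP-D3(BJ)/def2-SVP in the gas phase, in electronic energy with zero-point energy, above the reactant at its lowest located minimum.

B: Enthalpy?

A: Here we have a 21.5 kcal/mol barrier at ωB97M-V/def2-TZVP//B3LYP-D3(BJ)/def2-SVP in the gas phase, in enthalpy, above the reactant at its lowest located minimum.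

B: And free energy?

A: The harmonic treatment yields a 21.5 kcal/mol barrier at ωB97M-V/def2-TZVP//B3LYP-D3(BJ)/def2-SVP in the gas phase, in free energy (harmonic, 1 atm), above the reactant at its lowest located minimum.

B: What does the treatment of low modes after Grimme do?

A: Each vibration's entropy is placed between that of a harmonic oscillator and that of a free rotor, the softer vibrations lying closer to the rotor, while zero-point energy and enthalpy stay harmonic. This treatment yields a 21.4 kcal/mol barrier at ωB97M-V/def2-TZVP//B3LYP-D3(BJ)/def2-SVP in the gas phase, in free energy (low modes after Grimme, 1 atm), above the reactant at its lowest located minimum.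

B: And the standard state?

A: The harmonic treatment then has a 21.5 kcal/mol barrier at ωB97M-V/def2-TZVP//B3LYP-D3(BJ)/def2-SVP in the gas phase, in free energy (harmonic, 1 M), above the reactant at its lowest located minimum. The treatment after Grimme has a 21.4 kcal/mol barrier at ωB97M-V/def2-TZVP//B3LYP-D3(BJ)/def2-SVP in the gas phase, in free energy (low modes after Grimme, 1 M), above the reactant at its lowest located minimum.

B: Same structures, other levels?

A: Keeping the structures of the saddle point and of the minima on both sides as B3LYP-D3(BJ)/def2-SVP gave them, the barrier in electronic energy above the reactant at its lowest located minimum in the gas phase is 18.4 kcal/mol at B3LYP-D3(BJ)/def2-SVP, 19.4 kcal/mol at B3LYP/6-31G(d), 17.4 kcal/mol at B3LYP-D3(BJ)/6-31G(d), 24.0 kcal/mol at M06-2X/def2-TZVP and 23.1 kcal/mol at ωB97M-V/def2-TZVP. Set against B3LYP-D3(BJ)/def2-SVP, M06-2X/def2-TZVP//B3LYP-D3(BJ)/def2-SVP raises the barrier, counted from the reactant at its lowest located minimum, by 5.6 kcal/mol; both barriers are in electronic energy in the gas phase.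

B: Acetonitrile as the medium?

A: At B3LYP-D3(BJ)/def2-SVP, in electronic energy, a conductor-like polarizable continuum model of acetonitrile in place of the gas phase moves the barrier, counted from the reactant at its lowest located minimum, by 0.0 kcal/mol: the two values count as about the same. Then at B3LYP-D3(BJ)/def2-SVP, in electronic energy, the SMD (solvation model based on density) continuum model of acetonitrile in place of the gas phase moves the barrier, counted from the reactant at its lowest located minimum, by 0.5 kcal/mol: the two values count as about the same.

B: And toluene?

A: At B3LYP-D3(BJ)/def2-SVP, in electronic energy, a conductor-like polarizable continuum model of toluene in place of the gas phase moves the barrier, counted from the reactant at its lowest located minimum, by 0.1 kcal/mol: the two values count as about the same. Then at B3LYP-D3(BJ)/def2-SVP, in electronic energy, the SMD (solvation model based on density) continuum model of toluene in place of the gas phase moves the barrier, counted from the reactant at its lowest located minimum, by 0.7 kcal/mol: the two values count as about the same.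

B: Where does the step lead?

A: The path closes with a 4.6 kcal/mol reaction energy at ωB97M-V/def2-TZVP//B3LYP-D3(BJ)/def2-SVP in the gas phase, in electronic energy, between the minima at the two ends of the path. The geometry's own level shows a 6.6 kcal/mol reaction energy at B3LYP-D3(BJ)/def2-SVP in the gas phase, in electronic energy, between the minima at the two ends of the path. A third figure is a 9.7 kcal/mol reaction energy at ωB97M-V/def2-TZVP//B3LYP-D3(BJ)/def2-SVP in the gas phase, in electronic energy, between the separate, relaxed molecules of the two sides. As for the reaction energy, the blind forecast of 9.0 kcal/mol for the reaction energy in electronic energy between the separate, relaxed molecules of the two sides at ωB97M-V/def2-TZVP//B3LYP-D3(BJ)/def2-SVP in the gas phase came out 0.7 kcal/mol too low, which counts as a hit.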